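Exam question: in the step `Cl[C:3]#[N+:4][O-:2].COC(=O)[C:8](F)=[CH2:7]>>COC(=O)[C@@:8]1(F)[O:2][N:4]=[C:3](Cl)[CH2:7]1`, which bonds are made and broken, what ring results, and how high is the barrier?

Two bonds have to be made, C3-C7 and O2-C8, and none has to be broken outright. C3-N4 drops to a double bond, and C7-C8 drops to a single bond. O2-N4 is drawn as a single bond on both sides of the arrow.

The rest comes from reading the two molecules atom by atom. The nitrile oxide `[O-:2][N+:4]#[C:3]Cl` is a chain of four atoms: chlorine, C3, N4 and O2, with a triple bond between C3 and N4, a formal plus charge on N4 and a formal minus charge on O2. C3 and O2 are the two ends of the unit that reacts. The alkene `[CH2:7]=[C:8](F)C(=O)OC` has a methylene end, C7, and a substituted end, C8, which carries fluorine and the methyl ester group.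

The labels fix which end goes to which: the carbon end C3 joins the methylene end C7, and the oxygen end O2 joins C8. C3 starts with two neighbours, chlorine and N4, and ends with three, C7 being the new one. O2 starts with one neighbour, N4, and ends with two. C7 keeps its two hydrogens and ends as a methylene group between C3 and C8. C8 starts with three neighbours, fluorine, the ester carbon and C7, and ends with four, O2 being the new one. Four different groups stand on C8, so it is a stereocentre.

The product `COC(=O)[C@:8]1(F)[CH2:7][C:3](Cl)=[N:4][O:2]1` contains a ring of five atoms, O2, N4, C3, C7 and C8, with the double bond between C3 and N4 and chlorine still on C3. N4 and O2 bear no formal charge in it. Both new bonds belong to the same step. At the saddle point the reacting atoms form a ring of five atoms, and the ester carbonyl group is s-cis to the reacting C7-C8 double bond.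

Each number in a solvent rests on single points at the gas-phase geometries, in electronic energy at B3LYP-D3(BJ)/def2-SVP, and is set against the gas phase; the barrier is counted from the complex of the two partners; up to 0.5 kcal/mol counts as about the same. For this step the calculation gives a barrier of 9.4 kcal/mol in the gas phase. Acetonitrile lowers the barrier by 0.9 kcal/mol in the conductor-like model and lowers it by 1.8 kcal/mol in SMD. Toluene lowers the barrier by 0.5 kcal/mol in the conductor-like model and lowers it by 1.1 kcal/mol in SMD: the first counts as about the same as in the gas phase. Between the two solvents in the conductor-like model the barrier differs by 0.4 kcal/mol, which counts as about the same. By charge is meant the IAO charge. The labelled atoms are C3, N4 and O2 of the nitrile oxide and C7 and C8 of the alkene; at them C3-C7 and O2-C8 form, C3-N4 drops to a double bond and C7-C8 drops to a single bond. At the transition state the labelled atoms bear 0.16 e less charge, signs aside, than at the reactant end of the path. In every 100 steps computed alike whose labelled atoms bear over 0.10 e less charge, signs aside, at the transition state, acetonitrile in the conductor-like model lowers the barrier in 31, raises it in 33 and leaves it about the same in 36: this step belongs to the 31 with the lower barrier; in SMD acetonitrile lowers this step's barrier.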